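I start with what is drawn. The diene is `CC1=CCC=C1`, with labels `C[C:2]1=[CH:4]C[CH:5]=[CH:7]1`. It is a five-membered carbon ring with two double bonds and one methylene group. C2 carries a methyl group. C2 is joined to C4 by a double bond and to C7 by a single bond. C7 is joined to C5 by the other double bond. C4 and C5 each bear one hydrogen, and the ring methylene links them. The methyl group is on an inner carbon of the diene unit, next to C4. The ends themselves, C4 and C5, carry no substituent.

The other molecule is `C=C`, labelled `[CH2:8]=[CH2:1]`. C8 and C1 are two plain methylene ends. Nothing else sits on them.

Now the product, `C[C:2]1=[CH:7][C@@H:5]2C[C@H:4]1[CH2:8][CH2:1]2`. I read the changes off it. C4-C8 forms. C5-C1 forms. C2-C7 rises to a double bond. C4-C2 drops to a single bond. C7-C5 drops to a single bond. C8-C1 drops to a single bond. The methyl group stays on C2, now on the one remaining double bond. The old ring methylene becomes a bridge between C4 and C5, so the product is bicyclic. At the saddle point the reacting atoms form a ring of six atoms: C4, C2, C7, C5, C1, C8.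

That settles the step. I move on to energies, and I fix the convention: the level is B3LYP-D3(BJ)/def2-SVP in the gas phase and the energies are given in electronic energy, unless something else is named; a barrier is counted from the separated molecules. All geometries belong to that level, the saddle point and the minima on both sides alike. Every other level is a single point on them.

What do I want to know? How high is the barrier at the geometry's own level? What do the other levels give for the same saddle point? And by how much does each differ from the geometry's own level?

I turn to the barriers. With the saddle point and the minima on both sides kept as optimised at B3LYP-D3(BJ)/def2-SVP, the barrier in electronic energy above the separated molecules in the gas phase comes to 13.7 kcal/mol at B3LYP-D3(BJ)/def2-SVP, 20.7 kcal/mol at B3LYP/6-31G(d), 13.1 kcal/mol at B3LYP-D3(BJ)/6-31G(d), 17.1 kcal/mol at B3LYP-D3(BJ)/def2-TZVP, 16.5 kcal/mol at M06-2X/6-311+G(d,p) and 20.2 kcal/mol at ωB97X-D/def2-TZVP.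

Next the reaction energies, in the same order of levels. The geometry's own level yields a reaction energy of -30.3 kcal/mol in electronic energy between the separate, relaxed molecules of the two sides at B3LYP-D3(BJ)/def2-SVP in the gas phase. Then comes a reaction energy of -25.0 kcal/mol in electronic energy between the separate, relaxed molecules of the two sides at B3LYP/6-31G(d)//B3LYP-D3(BJ)/def2-SVP in the gas phase. With the same basis set I get a reaction energy of -31.5 kcal/mol in electronic energy between the separate, relaxed molecules of the two sides at B3LYP-D3(BJ)/6-31G(d)//B3LYP-D3(BJ)/def2-SVP in the gas phase. After that I note a reaction energy of -23.3 kcal/mol in electronic energy between the separate, relaxed molecules of the two sides at B3LYP-D3(BJ)/def2-TZVP//B3LYP-D3(BJ)/def2-SVP in the gas phase. The next entry is a reaction energy of -31.2 kcal/mol in electronic energy between the separate, relaxed molecules of the two sides at M06-2X/6-311+G(d,p)//B3LYP-D3(BJ)/def2-SVP in the gas phase. This series closes with a reaction energy of -30.7 kcal/mol in electronic energy between the separate, relaxed molecules of the two sides at ωB97X-D/def2-TZVP//B3LYP-D3(BJ)/def2-SVP in the gas phase.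

Now the shifts of the barrier, level by level. Going from B3LYP-D3(BJ)/def2-SVP to B3LYP/6-31G(d)//B3LYP-D3(BJ)/def2-SVP, in electronic energy in the gas phase, raises the barrier, counted from the separated molecules, by 7.0 kcal/mol. Going from B3LYP-D3(BJ)/def2-SVP to B3LYP-D3(BJ)/6-31G(d)//B3LYP-D3(BJ)/def2-SVP, in electronic energy in the gas phase, moves the barrier, counted from the separated molecules, by 0.6 kcal/mol, which counts as about the same. Going from B3LYP-D3(BJ)/def2-SVP to B3LYP-D3(BJ)/def2-TZVP//B3LYP-D3(BJ)/def2-SVP, in electronic energy in the gas phase, raises the barrier, counted from the separated molecules, by 3.4 kcal/mol. Going from B3LYP-D3(BJ)/def2-SVP to M06-2X/6-311+G(d,p)//B3LYP-D3(BJ)/def2-SVP, in electronic energy in the gas phase, raises the barrier, counted from the separated molecules, by 2.8 kcal/mol. Going from B3LYP-D3(BJ)/def2-SVP to ωB97X-D/def2-TZVP//B3LYP-D3(BJ)/def2-SVP, in electronic energy in the gas phase, raises the barrier, counted from the separated molecules, by 6.5 kcal/mol.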